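Student: In `Clc1cccc([N:2]=[N+:7]=[N-:9])c1.NC(=O)[CH:1]=[CH2:5]>>NC(=O)[C@H:1]1[N:2](c2cccc(Cl)c2)[N:7]=[N:9][CH2:5]1`, which bonds have to be made and broken, and what sits at the atoms that react?

Tutor: Two bonds have to be made, N2-C1 and N9-C5. The step drawn here, read from left to right, is a 1,3-dipolar cycloaddition of an azide to an alkene. Take the left of the arrow, where two molecules stand. One is meta-chlorophenyl azide: a benzene ring that carries a chlorine atom and, meta to it, a chain of three nitrogens. N2 is the chain's nitrogen bonded to the ring carbon, N7 is the middle one with the formal plus charge, and N9 is the end one with the formal minus charge. The other molecule is acrylamide. Its C1 and C5 are joined by a double bond; C1 carries the amide group and one hydrogen, and C5 is a methylene end with two hydrogens. On the right stands one molecule, a triazoline, with a five-membered ring made of C1, N2, N7, N9 and C5. Its N2-C1 bond joins the aryl-bearing nitrogen to the carbon with the amide group, and its N9-C5 bond joins the end nitrogen to the methylene carbon. In the drawing, no bond is broken outright and no atom leaves. C1-C5 drops to a single bond, and N2-N7 drops to a single bond. The product carries no formal charges. N2 is now bonded to the aryl carbon, N7 and C1. C1 is a stereocentre, drawn with one configuration.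

Both levels are run on one set of geometries, from B3LYP-D3(BJ)/def2-SVP; the energies are electronic, in the gas phase; reaction energies are differences between the separate, relaxed molecules of the two sides. This step's reaction energy is -28.7 kcal/mol at M06-2X/def2-TZVP and -31.5 kcal/mol at ωB97M-V/def2-TZVP: a shift of -2.8 kcal/mol. For this class (636 counted steps), the median shift is -3.4 kcal/mol, with eight of ten between -4.0 kcal/mol and -2.8 kcal/mol; among those counted, this step lies at the upper end of that span. Given a further step of the class, the estimate of the reaction energy at ωB97M-V/def2-TZVP is the value at M06-2X/def2-TZVP less 3.4 kcal/mol, give or take 0.6 kcal/mol, as far as that span reaches from the median; the margin tells how well the one level can stand in for the other in this class, not how accurate either is. For this step the rule yields -28.7 kcal/mol less 3.4 kcal/mol, that is -32.1 kcal/mol; the value computed at ωB97M-V/def2-TZVP is -31.5 kcal/mol; the difference, 0.6 kcal/mol, is inside the margin.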